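Which bonds have to be made and broken in `CC(=O)[C:1]#[N+:2][N-:9]C.FC[C:6]#[CH:5]>>CC(=O)[c:1]1[n:2][n:9](C)[cH:5][c:6]1CF`? C1-C6 has to form and N9-C5 has to form, and these two new bonds close a ring. No bond is drawn as breaking outright, but C1-N2 and C6-C5 stand as triple bonds on the left and as ring bonds on the right. C1 carries the acetyl group, N9 the methyl group, C6 the fluoromethyl group and C5 a hydrogen, and all four keep their places in the five-membered ring of the product.

The step drawn here, read from left to right, is a 1,3-dipolar cycloaddition of a nitrile imine to an alkyne.

What has to be known about this step? How high does the saddle point stand over the complex of the two partners, and how much does that height depend on the level used to price it? What reaction energy goes with it? A sceptic asks next where the geometries came from. The saddle point and the minima on both sides were optimised at B3LYP-D3(BJ)/def2-SVP in gas phase, and each other level is a single point on those geometries. One convention has to be fixed ahead of any figure: unless the sentence names something else, read every energy as electronic energy at B3LYP-D3(BJ)/def2-SVP in the gas phase and every barrier as measured from the complex of the two partners.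

What does a change of level do to this one barrier? Begin with the level whose name stands closest to that of the geometry's own. Going from B3LYP-D3(BJ)/def2-SVP to B3LYP/6-31G(d)//B3LYP-D3(BJ)/def2-SVP, in electronic energy in the gas phase, moves the barrier, counted from the complex of the two partners, by 0.9 kcal/mol: the two values count as about the same. Does another method on that same basis set give a different answer? Going from B3LYP-D3(BJ)/def2-SVP to M06-2X/6-31G(d)//B3LYP-D3(BJ)/def2-SVP, in electronic energy in the gas phase, raises the barrier, counted from the complex of the two partners, by 1.9 kcal/mol. Two levels remain, and they share a basis set of their own. What does the first of them do? Going from B3LYP-D3(BJ)/def2-SVP to ωB97M-V/def2-TZVP//B3LYP-D3(BJ)/def2-SVP, in electronic energy in the gas phase, raises the barrier, counted from the complex of the two partners, by 2.0 kcal/mol. And the second? Going from B3LYP-D3(BJ)/def2-SVP to ωB97X-D/def2-TZVP//B3LYP-D3(BJ)/def2-SVP, in electronic energy in the gas phase, raises the barrier, counted from the complex of the two partners, by 3.0 kcal/mol.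

A shift is a difference between two levels, and the heights themselves still have to be stated. What height does each level assign? With the saddle point and the minima on both sides kept as optimised at B3LYP-D3(BJ)/def2-SVP, the barrier in electronic energy above the complex of the two partners in the gas phase comes to 8.8 kcal/mol at B3LYP-D3(BJ)/def2-SVP, 9.7 kcal/mol at B3LYP/6-31G(d), 10.7 kcal/mol at M06-2X/6-31G(d), 10.8 kcal/mol at ωB97M-V/def2-TZVP and 11.8 kcal/mol at ωB97X-D/def2-TZVP.

What of the other end of the path, the energy between the minima on either side of the saddle point? The calculation finds a -110.8 kcal/mol reaction energy at B3LYP-D3(BJ)/def2-SVP in the gas phase, in electronic energy, between the minima at the two ends of the path. Beside it stands a -108.4 kcal/mol reaction energy at B3LYP/6-31G(d)//B3LYP-D3(BJ)/def2-SVP in the gas phase, in electronic energy, between the minima at the two ends of the path. Next comes a -118.2 kcal/mol reaction energy at M06-2X/6-31G(d)//B3LYP-D3(BJ)/def2-SVP in the gas phase, in electronic energy, between the minima at the two ends of the path. Then comes a -114.2 kcal/mol reaction energy at ωB97M-V/def2-TZVP//B3LYP-D3(BJ)/def2-SVP in the gas phase, in electronic energy, between the minima at the two ends of the path. The last of the five is a -113.3 kcal/mol reaction energy at ωB97X-D/def2-TZVP//B3LYP-D3(BJ)/def2-SVP in the gas phase, in electronic energy, between the minima at the two ends of the path.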